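The forecaster could see the structures of one step, the bonds that change, the level and the medium; it could see no number of the calculation. The step as drawn is `COC(OC)[C@H:7]([C:1]#[C:9]C)[O:5][S:3]C>>COC(OC)[CH:7]=[C:1]=[C:9](C)[S@@:3](C)=[O:5]`.

As drawn, from left to right, this step is a [2,3]-sigmatropic rearrangement of a propargylic sulfenate to an allenyl sulfoxide.

The structures can be read directly. C7 carries a hydrogen, a carbon with two methoxy groups, the alkyne carbon C1 and the oxygen O5. O5 is joined to S3, which bears a methyl group, and C9 at the other end of the triple bond bears a methyl group as well. Comparing the two sides of the drawing, the C9-S3 bond forms and the C7-O5 bond breaks. C1-C7 rises to a double bond, O5-S3 rises to a double bond, and C9-C1 drops to a double bond.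

The forecaster reasoned from these changes toward a barrier. It reasoned that a weak sulfur-oxygen single bond would give way to a strong sulfinyl bond. The forecaster concluded that the driving force would be large. The developing allene should add a further pull through its sulfinyl substituent. The forecaster assumed that the dialkoxymethyl group on C7 would be mildly electron withdrawing and would slightly weaken the carbon-oxygen bond. The methyl group on C9 was thought to make that carbon a bit more nucleophilic toward sulfur, which is probably mistaken, since a methyl group pushes π density toward the far alkyne carbon, here C1. The forecaster inferred a single figure for the free-energy barrier from these points.

The same reasoning extended to the geometry of the saddle point. The forecaster reasoned that a quite exergonic step with a long and soft forming carbon-sulfur bond should have an early transition state. It expected the carbon-oxygen bond at C7 to be only moderately stretched. It expected the carbon-sulfur distance to stay well above its final bonded value.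

The energies come next, and the level is ωB97M-V/def2-TZVP//B3LYP-D3(BJ)/def2-SVP in the gas phase, the energies are given in free energy (low modes after Grimme, 1 M) and a barrier is counted from the minimum at the reactant end of the path, unless something else is named. Five methods can be set side by side for this one step: on the geometries optimised at B3LYP-D3(BJ)/def2-SVP, the saddle point's and those of the minima on both sides, the barrier in free energy (low modes after Grimme, 1 M) above the minimum at the reactant end of the path in the gas phase comes to 20.9 kcal/mol at B3LYP-D3(BJ)/def2-SVP, 19.3 kcal/mol at B3LYP-D3(BJ)/6-31G(d), 28.9 kcal/mol at M06-2X/6-31G(d), 28.1 kcal/mol at ωB97X-D/def2-SVP and 22.6 kcal/mol at ωB97M-V/def2-TZVP. The blind forecast of 17.0 kcal/mol for the barrier in free energy (low modes after Grimme, 1 M) above the minimum at the reactant end of the path at ωB97M-V/def2-TZVP//B3LYP-D3(BJ)/def2-SVP in the gas phase came out 5.6 kcal/mol too low.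

For the step as a whole, the calculation gives a reaction energy that comes to -1.4 kcal/mol between the minima at the two ends of the path, in free energy (low modes after Grimme, 1 M) at ωB97M-V/def2-TZVP//B3LYP-D3(BJ)/def2-SVP in the gas phase. At this level and between these minima, the driving force is smaller than the forecaster expected. Turning to a polar continuum, the barrier, counted from the reactant at its lowest located minimum, moves by 0.1 kcal/mol on the way from the gas phase into the SMD (solvation model based on density) continuum model of acetonitrile, at B3LYP-D3(BJ)/def2-SVP, in electronic energy: the two values count as about the same. Turning to a nonpolar one, the barrier, counted from the reactant at its lowest located minimum, moves by 0.0 kcal/mol on the way from the gas phase into the SMD (solvation model based on density) continuum model of toluene, at B3LYP-D3(BJ)/def2-SVP, in electronic energy: the two values count as about the same.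

The geometry is the next question. The reacting atoms form a ring of five atoms at the transition state. The carbon-oxygen bond runs from C7-O5 measuring 1.43 Å at the reactant end of the path to C7-O5 measuring 1.99 Å at the transition state. The forecast of 2.00 Å for C7-O5 came out 0.01 Å too long, which counts as a hit.

For the new carbon-sulfur bond, the path offers C9-S3 measuring 1.86 Å at the product end of the path and C9-S3 measuring 2.36 Å at the transition state. The forecast of 2.50 Å for C9-S3 came out 0.14 Å too long, which counts as a hit.

Bond orders and charges are taken up here. By bond order is meant the Wiberg bond order in the IAO basis, by charge the IAO charge, at B3LYP-D3(BJ)/def2-SVP. The two bonds drawn as forming and breaking stand at a bond order of 0.36 for C9-S3 at the transition state and a bond order of 0.40 for C7-O5. The remaining three bonds of the ring show a bond order of 1.43 for C1-C7, a bond order of 1.15 for O5-S3 and a bond order of 2.32 for C9-C1.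

The sulfur atom carries 0.32 e on S3 at the reactant end of the path and 0.68 e on S3 at the transition state. Its oxygen partner carries -0.49 e on O5 at the reactant end of the path and -0.67 e on O5 at the transition state.

How the path is built comes next: along the path the bonds change in one stage. Bond by bond, C9-S3 has made 45% of its change in bond order at the transition state, and C7-O5 has made 58% of its change in bond order. The two forming and breaking bonds have made 52% of their change in bond order on average. The blind forecast that the transition state would be early does not hold: the transition state is central.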